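`O=[C:9]([N:5]=[N+:6]=[N-:4])[c:3]1cccc(-c2cccnc2)c1`

What is the barrier of this step, and how does its value depend on the kind of energy and on the level of theory? C9 is a carbonyl carbon: it bears a doubly bonded oxygen, the ring carbon C3 and the azide nitrogen N5. N5 is joined to N6, and N6 is joined to N4. The ring that holds C3 carries a pyridyl group at a meta position. The reaction as drawn is `O=[C:9]([N:5]=[N+:6]=[N-:4])[c:3]1cccc(-c2cccnc2)c1>>[N:4]#[N:6].O=[C:9]=[N:5][c:3]1cccc(-c2cccnc2)c1`. C3-N5 forms, while C3-C9 and N5-N6 break. C9-N5 rises to a double bond. N4 and N6 leave as `N#N`, and the ring ends up on nitrogen in the isocyanate `O=C=Nc1cccc(-c2cccnc2)c1`. As drawn, from left to right, this step is a Curtius rearrangement.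

A forecaster seeing only these structures would start from the groups around C9. The forecaster thought the carbonyl oxygen would help by conjugating into the developing cumulene. The forecaster judged the pyridyl group remote from C3 and mildly withdrawing. That group should raise the barrier only slightly. The forecaster reasoned that moving the ring and breaking a nitrogen-nitrogen bond would both cost energy, but mistook that bond for a strong one, when in an acyl azide it is weak. The forecaster concluded that no group would give strong assistance or strong hindrance. For the overall step, the forecaster expected dinitrogen and the cumulated isocyanate to outweigh the lost C3-C9 bond and the lost delocalisation of the azide. The step should therefore run clearly downhill.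

The level is ωB97M-V/def2-TZVP//B3LYP-D3(BJ)/def2-SVP in the gas phase and the energies are given in electronic energy, unless something else is named; a barrier is counted from the reactant at its lowest located minimum. The calculation gives a 31.8 kcal/mol barrier in electronic energy above the reactant at its lowest located minimum at ωB97M-V/def2-TZVP//B3LYP-D3(BJ)/def2-SVP in the gas phase. The blind forecast of 28.0 kcal/mol for the barrier in electronic energy above the reactant at its lowest located minimum at ωB97M-V/def2-TZVP//B3LYP-D3(BJ)/def2-SVP in the gas phase was 3.8 kcal/mol too low.

Now the kind of energy, starting from that bare electronic barrier. Zero-point energy is the vibrational energy that a molecule keeps even in its lowest state. With this term included, the step has a 28.5 kcal/mol barrier in electronic energy with zero-point energy above the reactant at its lowest located minimum at ωB97M-V/def2-TZVP//B3LYP-D3(BJ)/def2-SVP in the gas phase. Enthalpy comes next, with a 29.1 kcal/mol barrier in enthalpy above the reactant at its lowest located minimum at ωB97M-V/def2-TZVP//B3LYP-D3(BJ)/def2-SVP in the gas phase. Free energy brings a 26.7 kcal/mol barrier in free energy (harmonic, 1 atm) above the reactant at its lowest located minimum at ωB97M-V/def2-TZVP//B3LYP-D3(BJ)/def2-SVP in the gas phase. The treatment of the low modes brings a 27.5 kcal/mol barrier in free energy (low modes after Grimme, 1 atm) above the reactant at its lowest located minimum at ωB97M-V/def2-TZVP//B3LYP-D3(BJ)/def2-SVP in the gas phase. The standard state is the last setting on this ladder, and it brings a 26.7 kcal/mol barrier in free energy (harmonic, 1 M) above the reactant at its lowest located minimum at ωB97M-V/def2-TZVP//B3LYP-D3(BJ)/def2-SVP in the gas phase and a 27.5 kcal/mol barrier in free energy (low modes after Grimme, 1 M) above the reactant at its lowest located minimum at ωB97M-V/def2-TZVP//B3LYP-D3(BJ)/def2-SVP in the gas phase.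

The next question keeps the geometries fixed and varies the method. On the geometries optimised at B3LYP-D3(BJ)/def2-SVP, the saddle point's and those of the minima on both sides, the barrier in electronic energy above the reactant at its lowest located minimum in the gas phase comes to 41.0 kcal/mol at B3LYP-D3(BJ)/def2-SVP, 35.4 kcal/mol at B3LYP/6-31G(d), 36.0 kcal/mol at M06-2X/def2-TZVP, 43.3 kcal/mol at ωB97X-D/def2-SVP and 31.8 kcal/mol at ωB97M-V/def2-TZVP. Each method can also be set against the level of the geometries. First, going from B3LYP-D3(BJ)/def2-SVP to B3LYP/6-31G(d)//B3LYP-D3(BJ)/def2-SVP, in electronic energy in the gas phase, lowers the barrier, counted from the reactant at its lowest located minimum, by 5.6 kcal/mol. Next, going from B3LYP-D3(BJ)/def2-SVP to M06-2X/def2-TZVP//B3LYP-D3(BJ)/def2-SVP, in electronic energy in the gas phase, lowers the barrier, counted from the reactant at its lowest located minimum, by 5.0 kcal/mol. Then, going from B3LYP-D3(BJ)/def2-SVP to ωB97X-D/def2-SVP//B3LYP-D3(BJ)/def2-SVP, in electronic energy in the gas phase, raises the barrier, counted from the reactant at its lowest located minimum, by 2.3 kcal/mol.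

The step leads on to the products. It has a reaction energy of -54.7 kcal/mol in electronic energy between the minima at the two ends of the path at ωB97M-V/def2-TZVP//B3LYP-D3(BJ)/def2-SVP in the gas phase. It also has a reaction energy of -46.5 kcal/mol in electronic energy between the minima at the two ends of the path at B3LYP-D3(BJ)/def2-SVP in the gas phase. The separated molecules show a reaction energy of -52.9 kcal/mol in electronic energy between the separate, relaxed molecules of the two sides at ωB97M-V/def2-TZVP//B3LYP-D3(BJ)/def2-SVP in the gas phase. The blind forecast of -17.0 kcal/mol for the reaction energy in electronic energy between the separate, relaxed molecules of the two sides at ωB97M-V/def2-TZVP//B3LYP-D3(BJ)/def2-SVP in the gas phase was 35.9 kcal/mol too high.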